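`CC(C)[C:2]1=[CH:4][C@H:5](C)[S:7](=O)(=O)[CH2:1]1>>CC(C)[C:2](/[CH:4]=[CH:5]/C)=[CH2:1].O=[S:7]=O`

`CC(=O)OC[C:2]1=[CH:4][C@H:5](C)[S:7](=O)(=O)[CH2:1]1>>CC(=O)OC[C:2](/[CH:4]=[CH:5]/C)=[CH2:1].O=[S:7]=O`

The two reactions shown share their class: either one, taken from left to right as drawn, is a cheletropic loss of sulfur dioxide from a 3-sulfolene to a diene.

The single change between the two structures lies in the group on C2: the isopropyl member carries an isopropyl group there, and the acetoxymethyl member an acetoxymethyl group. On the left-hand side of each reaction stands one molecule, built on a five-membered ring of four carbons and one sulfur. In that ring S7, which bears two oxygens, is bonded to C1 and C5; C1 is a methylene carbon, C5 bears a methyl group, and C2 and C4 share the ring double bond. On the right-hand side stand two molecules: an open-chain diene and sulfur dioxide. In both reactions C5-S7 and C1-S7 break. C2-C1 rises to a double bond, C5-C4 rises to a double bond, and C4-C2 drops to a single bond. On each side the changed group is bonded directly to C2, an atom whose bonds change, and C2 is next to C1, which is bonded to S7 on the left-hand side. In the isopropyl member the atom attached to C2 is the central carbon of the isopropyl group; in the acetoxymethyl member it is a methylene carbon, which bears the ester oxygen. On the right-hand side C2 is an inner carbon of the diene, with C1 as its methylene end.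

The same structures, optimised at B3LYP-D3(BJ)/def2-SVP, are used for both kinds of energy, and the harmonic frequencies come from that level; a difference of 1.0 kcal/mol or less is too close to call; above that, the lower reaction energy is the more negative or less positive one; neither the level nor the medium changes: each number is a reaction energy at B3LYP-D3(BJ)/def2-SVP in the gas phase; right-hand side less left-hand side, taken between the separate, relaxed molecules of the two sides: that is either member's reaction energy; each free energy is that of ideal gases at 1 atm and 298.15 K; where one molecule becomes two, vibration is traded for the free motion of a further molecule, and the entropy so gained puts the reaction energy in free energy below the electronic one. In electronic energy the reaction energy of the isopropyl member is 10.7 kcal/mol and that of the acetoxymethyl member 8.8 kcal/mol, so that the acetoxymethyl member lies 1.9 kcal/mol lower. The isopropyl member's reaction energy in free energy amounts to -5.5 kcal/mol, the acetoxymethyl member's to -7.4 kcal/mol: the acetoxymethyl member is lower in reaction energy by 1.9 kcal/mol. On paper, the acetoxymethyl member's reaction forwards and the isopropyl member's backwards add up to an exchange, whose energy is the acetoxymethyl member's reaction energy less the isopropyl member's. From electronic energy to free energy, -16.2 kcal/mol is the shift of the isopropyl member's reaction energy and -16.2 kcal/mol that of the acetoxymethyl member's; the difference is -1.9 kcal/mol both times: unchanged to the tenth. In this class, where 406 pairs of 286 reactions are counted, a reaction energy shifts by 16.4 kcal/mol in the median, a difference by 0.5 kcal/mol (sizes only); eight in ten differences change by 1.0 kcal/mol at most; a lower member is named in electronic energy in 299 pairs; in free energy that member stays lower in 274, gives way in none, and the call is too close in 25; this pair was itself counted for the class. Given a further pair from this class, no correction is applied: the difference in electronic energy is taken over in free energy, and eight times out of ten that misses by 1.0 kcal/mol or less; the ranking is kept in 274 of 299 ranked pairs; a difference changes by 0.5 kcal/mol in the median, a reaction energy on its own shifts by 16.4 kcal/mol: at least twice as much; the accuracy of the harmonic treatment is not what these counts test. The rule holds exactly here: the difference is the same to the tenth at both settings; in electronic energy as in free energy, the lower reaction energy belongs to the acetoxymethyl member.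

How often such an estimate holds was counted on some computed cases of the class; for further cases it may hold less often.

On the same geometries the more reliable ωB97M-V/def2-TZVP gives electronic reaction energies of +19.5 kcal/mol for the isopropyl member and +17.7 kcal/mol for the acetoxymethyl member. In free energy that makes +3.3 kcal/mol for the isopropyl member, which is uphill, not downhill.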